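The step is drawn as `Br[C:7]#[N+:9][O-:2].FC(F)(F)/[N:8]=[CH:3]/c1ccccc1>>FC(F)(F)[N:8]1[C:7](Br)=[N:9][O:2][C@H:3]1c1ccccc1`. On the left, C7 carries bromine and is drawn triply bonded to N9, which bears the positive formal charge and is bonded to O2, the atom with the negative formal charge. In the partner, N8 carries a trifluoromethyl group, and C3, its neighbour across the double bond, carries a hydrogen and a phenyl ring. All of these groups stay in place on the right: bromine on C7, trifluoromethyl on N8, hydrogen and phenyl on C3. Two bonds must form, C7-N8 and O2-C3. N8-C3 drops to a single bond, and C7-N9, drawn triple on the left, is drawn double on the right.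

As drawn, from left to right, this step is a 1,3-dipolar cycloaddition of a nitrile oxide to an imine.

The saddle point and the minima on both sides were optimised at B3LYP-D3(BJ)/def2-SVP in the gas phase, and the remaining levels are single points on those structures. At the saddle point the reacting atoms C7, N8, C3, O2 and N9 form a ring of five atoms. How high does that saddle point lie above the separated molecules? What energy separates the two sides? And how far do both figures differ from one level to another? What follows is electronic energy at B3LYP-D3(BJ)/def2-SVP in the gas phase wherever nothing else is named, with each barrier counted from the separated molecules.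

For the geometry's own level, the calculation gives a barrier of 5.6 kcal/mol in electronic energy above the separated molecules at B3LYP-D3(BJ)/def2-SVP in the gas phase. The two sides of the step are separated by a -35.9 kcal/mol reaction energy in electronic energy between the separate, relaxed molecules of the two sides at B3LYP-D3(BJ)/def2-SVP in the gas phase.

The single points start with the level nearest in name to the geometry's own. The saddle point there carries a barrier of 11.7 kcal/mol in electronic energy above the separated molecules at B3LYP/6-31G(d)//B3LYP-D3(BJ)/def2-SVP in the gas phase. Beside it stands a -32.1 kcal/mol reaction energy in electronic energy between the separate, relaxed molecules of the two sides at B3LYP/6-31G(d)//B3LYP-D3(BJ)/def2-SVP in the gas phase. Going from B3LYP-D3(BJ)/def2-SVP to B3LYP/6-31G(d)//B3LYP-D3(BJ)/def2-SVP, in electronic energy in the gas phase, raises the barrier, counted from the separated molecules, by 6.1 kcal/mol.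

The next two levels carry other functionals on one shared basis set. What do they give for the same structures? The first of them yields a barrier of 8.8 kcal/mol in electronic energy above the separated molecules at PBE0-D3(BJ)/def2-TZVP//B3LYP-D3(BJ)/def2-SVP in the gas phase, and for the two sides it yields a -38.1 kcal/mol reaction energy in electronic energy between the separate, relaxed molecules of the two sides at PBE0-D3(BJ)/def2-TZVP//B3LYP-D3(BJ)/def2-SVP in the gas phase. Going from B3LYP-D3(BJ)/def2-SVP to PBE0-D3(BJ)/def2-TZVP//B3LYP-D3(BJ)/def2-SVP, in electronic energy in the gas phase, raises the barrier, counted from the separated molecules, by 3.2 kcal/mol. The second yields a barrier of 13.3 kcal/mol in electronic energy above the separated molecules at M06-2X/def2-TZVP//B3LYP-D3(BJ)/def2-SVP in the gas phase, paired with a -38.8 kcal/mol reaction energy in electronic energy between the separate, relaxed molecules of the two sides at M06-2X/def2-TZVP//B3LYP-D3(BJ)/def2-SVP in the gas phase. Going from B3LYP-D3(BJ)/def2-SVP to M06-2X/def2-TZVP//B3LYP-D3(BJ)/def2-SVP, in electronic energy in the gas phase, raises the barrier, counted from the separated molecules, by 7.7 kcal/mol.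

The last two levels carry one functional on two basis sets, and here the basis set is the thing that differs. On the basis set of the geometry's own level, the saddle point carries a barrier of 9.9 kcal/mol in electronic energy above the separated molecules at ωB97X-D/def2-SVP//B3LYP-D3(BJ)/def2-SVP in the gas phase. The two sides stand at a -42.1 kcal/mol reaction energy in electronic energy between the separate, relaxed molecules of the two sides at ωB97X-D/def2-SVP//B3LYP-D3(BJ)/def2-SVP in the gas phase. Going from B3LYP-D3(BJ)/def2-SVP to ωB97X-D/def2-SVP//B3LYP-D3(BJ)/def2-SVP, in electronic energy in the gas phase, raises the barrier, counted from the separated molecules, by 4.3 kcal/mol. On the other basis set, the calculation has a barrier of 13.1 kcal/mol in electronic energy above the separated molecules at ωB97X-D/def2-TZVP//B3LYP-D3(BJ)/def2-SVP in the gas phase. The two sides then stand at a -36.5 kcal/mol reaction energy in electronic energy between the separate, relaxed molecules of the two sides at ωB97X-D/def2-TZVP//B3LYP-D3(BJ)/def2-SVP in the gas phase. Going from B3LYP-D3(BJ)/def2-SVP to ωB97X-D/def2-TZVP//B3LYP-D3(BJ)/def2-SVP, in electronic energy in the gas phase, raises the barrier, counted from the separated molecules, by 7.5 kcal/mol.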